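The structures as drawn, `c1c(Cn2c3c(nc2Nc2cc(C)cc([c:2]2[O-:7])CN(CC)CC)cccc3)ccc(c1)F.[CH3:5][Cl:9]>>[c:2]1([O:7][CH3:5])c(CN(CC)CC)cc(cc1Nc1nc2ccccc2n1Cc1ccc(F)cc1)C.[Cl-:9]`, put a formal negative charge on O7 of the substrate. O7 sits on ring carbon C2, whose two ring neighbours bear a diethylaminomethyl arm and an amino nitrogen linked to a benzimidazole with a fluorobenzyl group. In the chloromethane, the methyl carbon C5 carries Cl9 and three hydrogens. The step is a substitution of halide by an aryloxide. O7-C5 forms and C5-Cl9 breaks.

The forecaster pictured O7 attacking C5 from the back, with chloride leaving opposite. The forecaster reasoned that charge spreading into the ring would weaken the nucleophile. The forecaster thought the neighbouring amino hydrogen would weaken O7 further by binding to it. The forecaster argued that joining two molecules should cost free energy on top of an electronic barrier. The forecaster expected a fairly central transition state because the aryloxide should be a weak nucleophile and the step nearly thermoneutral. The forecaster reasoned that the carbon-chlorine bond should be stretched beyond its normal length and that O7-C5 should be longer than the finished ether bond.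

The saddle point in the calculation has lengths of 1.97 Å for O7-C5 and 2.27 Å for C5-Cl9 in the transition structure. For the forming bond, the forecast of 1.96 Å for O7-C5 proved 0.01 Å too short. The guess of 2.13 Å for C5-Cl9 came out 0.14 Å too short. The pictures on either side show C5-Cl9 of length 1.80 Å at the path's reactant end and an O7-C5 distance of 1.43 Å at the path's product end.

How far have the bonds changed at the saddle point? The charges and the Wiberg bond orders were computed with GFN2-xTB. The optimised structure shows a bond order of 0.41 for O7-C5 at the transition state and a bond order of 0.46 for C5-Cl9. The link between the ring and the attacking oxygen shows a bond order of 1.20 for C2-O7. Which partner gives electrons? The substrate has given up charge at the saddle point, and the chloromethane has taken up charge at the saddle point.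

How high is the saddle point? The neural network potential OrbMol v2 supplied geometries and energies. Gas-phase free energy (low modes treated after Grimme, at 298 K and 1 atm) is meant, measured from the separate molecules, if nothing else is said. The computed step has a barrier that comes to 21.4 kcal/mol. The blind guess of 20.0 kcal/mol for the barrier turned out 1.4 kcal/mol too low. Between its two sides, the calculation places a 9.1 kcal/mol reaction energy between the separated, relaxed molecules of the two sides. At this level and on this measure, the step is more uphill than the nearly thermoneutral one the forecaster expected. The barrier comes from a single starting conformer. The potential imitates ωB97M-V in def2-TZVPD. In a polar solvent, which stabilises the halide ion, such an alkylation as a rule runs downhill; the uphill reaction energy holds for the gas phase.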